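Notes to self, groups first, straight off the drawing: `CC[C+:9]([CH:8]=[CH2:4])[C:2](OC)=[CH2:1]>>CC[C:9]1=[C:2](OC)[CH2:1][CH2:4][CH+:8]1`. C9 carries the formal positive charge and an ethyl group. C2, next to it, carries a methoxy group and the methylene end C1. On the other side of C9 sits C8 with one hydrogen, and C8 leads on to the methylene end C4. So the two bare ends of the chain are C1 and C4, and the ethyl and methoxy groups both stand on inner atoms of the chain.

Reading across the arrow, C4-C1 forms. C4-C8 drops to a single bond, C2-C1 drops to a single bond, and C2-C9 rises to a double bond. The product has a ring of five carbon atoms. Its formal positive charge stands on C8.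

The step drawn here, read from left to right, is a 4 pi electrocyclic ring closure of a pentadienyl cation.

What is open: how high is the climb from the open cation to the ring? And when I write "the barrier", which number do I mean? Which kind of energy, and counted from which minimum?

Convention for these notes: unless something else is named, an energy here is an electronic energy at ωB97M-V/def2-TZVP on geometries from B3LYP-D3(BJ)/def2-SVP in the gas phase, and a barrier is counted from the reactant at its lowest located minimum. In the calculation, the saddle point of this closure stands at a barrier in electronic energy above the reactant at its lowest located minimum at ωB97M-V/def2-TZVP//B3LYP-D3(BJ)/def2-SVP in the gas phase that comes to 3.1 kcal/mol.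

Now the kinds of energy, one at a time. Zero-point energy is the vibrational energy that a molecule keeps even in its lowest vibrational state. With that term included, the step has a barrier in electronic energy with zero-point energy above the reactant at its lowest located minimum at ωB97M-V/def2-TZVP//B3LYP-D3(BJ)/def2-SVP in the gas phase that comes to 2.5 kcal/mol. Enthalpy comes next, with a barrier in enthalpy above the reactant at its lowest located minimum at ωB97M-V/def2-TZVP//B3LYP-D3(BJ)/def2-SVP in the gas phase that comes to 1.9 kcal/mol. Going from electronic energy to enthalpy at B3LYP-D3(BJ)/def2-SVP in the gas phase lowers the barrier, counted from the reactant at its lowest located minimum, by 1.2 kcal/mol. On to free energy, where the closure has a barrier in free energy (harmonic, 1 atm) above the reactant at its lowest located minimum at ωB97M-V/def2-TZVP//B3LYP-D3(BJ)/def2-SVP in the gas phase that comes to 3.5 kcal/mol. How are the low modes treated? The Grimme treatment gives a barrier in free energy (low modes after Grimme, 1 atm) above the reactant at its lowest located minimum at ωB97M-V/def2-TZVP//B3LYP-D3(BJ)/def2-SVP in the gas phase that comes to 3.1 kcal/mol. What about the standard state? The harmonic treatment then gives a barrier in free energy (harmonic, 1 M) above the reactant at its lowest located minimum at ωB97M-V/def2-TZVP//B3LYP-D3(BJ)/def2-SVP in the gas phase that comes to 3.5 kcal/mol. The Grimme treatment gives a barrier in free energy (low modes after Grimme, 1 M) above the reactant at its lowest located minimum at ωB97M-V/def2-TZVP//B3LYP-D3(BJ)/def2-SVP in the gas phase that comes to 3.1 kcal/mol.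

Next, the starting point of the count. Is there a second starting point for this cation? The step also has a barrier in electronic energy above the minimum at the reactant end of the path at ωB97M-V/def2-TZVP//B3LYP-D3(BJ)/def2-SVP in the gas phase that comes to 3.8 kcal/mol.

Where does the step lead? The closure has a -44.6 kcal/mol reaction energy in electronic energy between the minima at the two ends of the path at ωB97M-V/def2-TZVP//B3LYP-D3(BJ)/def2-SVP in the gas phase. It also has a -40.2 kcal/mol reaction energy in electronic energy between the minima at the two ends of the path at B3LYP-D3(BJ)/def2-SVP in the gas phase.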